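I read the drawing before anything else: `C[C:5]#[N+:3][CH2-:1].C[C:7]#[C:8]c1ccccc1Cl>>C[C:5]1=[N:3][CH2:1][C:8](c2ccccc2Cl)=[C:7]1C`. C5 carries a methyl group. N3 carries the formal plus charge and sits between C5 and C1. C1 is a methylene end with the formal minus charge. On the other partner, C7 carries a methyl group and C8 carries the chlorophenyl ring. So C5-C7 forms and C1-C8 forms. The product holds a five-membered ring with one nitrogen in it.

The step drawn here, read from left to right, is a 1,3-dipolar cycloaddition of a nitrile ylide to an alkyne.

Now the forecast, before I touch any energy. The forecaster pictured the filled orbital of the ylide meeting the empty orbital of the alkyne. It reasoned that the aryl ring would lower that empty orbital a little. The methyl group was thought to be mildly donating. The forecaster judged the alkyne only weakly activated. It expected the high reactivity of the ylide to keep the climb in check. For the energy of the whole step, the forecaster reasoned that two new sigma bonds would replace one alkyne pi bond and the weak zwitterionic pi system of the ylide. It concluded that the reaction energy should be very negative.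

I need a convention first. The level is ωB97M-V/def2-TZVP//B3LYP-D3(BJ)/def2-SVP in the gas phase and the energies are given in electronic energy, unless something else is named; a barrier is counted from the separated molecules.

I commit to the first number. The calculation gives an 8.1 kcal/mol barrier in electronic energy above the separated molecules at ωB97M-V/def2-TZVP//B3LYP-D3(BJ)/def2-SVP in the gas phase. The blind forecast of 11.0 kcal/mol for the barrier in electronic energy above the separated molecules at ωB97M-V/def2-TZVP//B3LYP-D3(BJ)/def2-SVP in the gas phase was 2.9 kcal/mol too high.

Next question: where does the count start? Two zeros are on offer, the separated molecules and the complex of the two partners. The second zero brings a 13.3 kcal/mol barrier in electronic energy above the complex of the two partners at ωB97M-V/def2-TZVP//B3LYP-D3(BJ)/def2-SVP in the gas phase. I also want the distance between the zeros at the level of the geometries. Counted from the complex of the two partners the barrier in electronic energy at B3LYP-D3(BJ)/def2-SVP in the gas phase is 7.3 kcal/mol higher than counted from the separated molecules. The depth of the complex is no sharp number here: in a double-zeta basis close partners borrow each other's basis functions, and that lowers both the complex and the transition state by a few kcal/mol against the separated molecules.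

Now I turn to the method. Side by side, with the saddle point and the minima on both sides kept as optimised at B3LYP-D3(BJ)/def2-SVP, the barrier in electronic energy above the separated molecules in the gas phase comes to 4.4 kcal/mol at B3LYP-D3(BJ)/def2-SVP, 11.5 kcal/mol at B3LYP/6-31G(d), 3.4 kcal/mol at PBE0-D3(BJ)/def2-SVP and 8.1 kcal/mol at ωB97M-V/def2-TZVP. I take the comparisons one at a time. In electronic energy in the gas phase, the change from B3LYP-D3(BJ)/def2-SVP to B3LYP/6-31G(d)//B3LYP-D3(BJ)/def2-SVP raises the barrier, counted from the separated molecules, by 7.1 kcal/mol. For the second comparison, in electronic energy in the gas phase, the change from B3LYP-D3(BJ)/def2-SVP to PBE0-D3(BJ)/def2-SVP//B3LYP-D3(BJ)/def2-SVP moves the barrier, counted from the separated molecules, by 1.0 kcal/mol, which counts as about the same.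

The medium comes last. I have two solvents, each treated with two continuum models. The first solvent gives this pair: going from the gas phase to a conductor-like polarizable continuum model of acetonitrile at B3LYP-D3(BJ)/def2-SVP, in electronic energy, raises the barrier, counted from the separated molecules, by 1.5 kcal/mol; going from the gas phase to the SMD (solvation model based on density) continuum model of acetonitrile at B3LYP-D3(BJ)/def2-SVP, in electronic energy, raises the barrier, counted from the separated molecules, by 2.2 kcal/mol. The second solvent gives this pair: going from the gas phase to a conductor-like polarizable continuum model of toluene at B3LYP-D3(BJ)/def2-SVP, in electronic energy, moves the barrier, counted from the separated molecules, by 0.8 kcal/mol, which counts as about the same; going from the gas phase to the SMD (solvation model based on density) continuum model of toluene at B3LYP-D3(BJ)/def2-SVP, in electronic energy, raises the barrier, counted from the separated molecules, by 2.0 kcal/mol.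

Where does the step lead? The calculation finds a reaction energy of -95.2 kcal/mol in electronic energy between the separate, relaxed molecules of the two sides at ωB97M-V/def2-TZVP//B3LYP-D3(BJ)/def2-SVP in the gas phase. The blind forecast of -66.0 kcal/mol for the reaction energy in electronic energy between the separate, relaxed molecules of the two sides at ωB97M-V/def2-TZVP//B3LYP-D3(BJ)/def2-SVP in the gas phase was 29.2 kcal/mol too high. The path shows a reaction energy of -89.6 kcal/mol in electronic energy between the minima at the two ends of the path at ωB97M-V/def2-TZVP//B3LYP-D3(BJ)/def2-SVP in the gas phase. It also shows a reaction energy of -83.1 kcal/mol in electronic energy between the minima at the two ends of the path at B3LYP-D3(BJ)/def2-SVP in the gas phase.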